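`[CH2:7]=[NH+:9][CH2-:2].CO/[CH:5]=[CH:1]/C`

Which bonds are made and broken, C7-C1 and C2-C5 among them, in `[CH2:7]=[NH+:9][CH2-:2].CO/[CH:5]=[CH:1]/C>>CO[C@H:5]1[CH2:2][NH:9][CH2:7][C@@H:1]1C`? As drawn, from left to right, this step is a 1,3-dipolar cycloaddition of an azomethine ylide to an alkene.

C7-C1 and C2-C5 form, and no bond is drawn as broken. C7-N9 drops to a single bond, and C1-C5 drops to a single bond.

What sits at the reacting atoms? In the ylide, C7 and C2 are methylene ends on N9, which bears one hydrogen and the positive charge; the negative charge stands on C2. In the alkene, drawn trans, C5 carries a methoxy group and C1 a methyl group, each beside one hydrogen.

What does the product hold? A five-membered ring runs C5, C2, N9, C7, C1, with N9 uncharged and C5 and C1 as its two stereocentres.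

The barriers told here are electronic energies, all at B3LYP-D3(BJ)/def2-SVP; every structure stays as optimised in the gas phase; a solvent model changes the energy alone; barriers are heights above the separated molecules. From the gas phase to a conductor-like polarizable continuum model of toluene this step's barrier goes from 2.1 kcal/mol to 3.2 kcal/mol, a shift of +1.1 kcal/mol with the change of medium. Across the 168 steps counted in this class, eight of ten shifts lie from +0.9 kcal/mol to +1.9 kcal/mol, around a median of +1.3 kcal/mol; this step belongs to those counted and lies within that span. If a further step of this class is in question, the class's rule gives that step's barrier in the conductor-like model of toluene as the one in the gas phase plus 1.3 kcal/mol; the margin on that is 0.6 kcal/mol (so far does the span reach from its median); the margin takes up the spread of the shift: how near a continuum model comes to a real solvent is another matter. With this step's own numbers the rule reads 2.1 kcal/mol plus 1.3 kcal/mol, or 3.4 kcal/mol; the calculation in the conductor-like model of toluene gives 3.2 kcal/mol, and that leaves 0.2 kcal/mol, inside the margin; the barrier in the gas phase, left as it is, lies 1.1 kcal/mol from the value computed in the conductor-like model of toluene.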